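What happens to the atoms when this nitrile oxide meets this alkyne, and how high is the barrier of the step? Let us take it slowly, beginning with the drawing: `CC(=O)[C:9]#[N+:4][O-:7].CC(C)(C)[C:2]#[CH:3]>>CC(=O)[c:9]1[n:4][o:7][c:2](C(C)(C)C)[cH:3]1`. The step drawn here, read from left to right, is a 1,3-dipolar cycloaddition of a nitrile oxide to an alkyne.

Look at what sits on the reacting atoms. In the nitrile oxide `CC(=O)[C:9]#[N+:4][O-:7]`, the reacting atoms form a chain that runs C9, N4, O7. C9 bears an acetyl group and is joined by a triple bond to N4, which carries a formal positive charge. N4 is joined by a single bond to O7, which carries a formal negative charge. In the alkyne `[CH:3]#[C:2]C(C)(C)C`, C2 and C3 are joined by a triple bond. C2 bears a tert-butyl group, and C3 bears one hydrogen, so C3 is the terminal carbon of the alkyne.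

The two ends of the chain, C9 and O7, each meet one alkyne carbon, and the labels tell us which. C9 meets C3, the carbon with the hydrogen, and O7 meets C2, the carbon with the tert-butyl group. Two bonds form: C9-C3 and O7-C2. Nothing breaks outright. The atoms of C9-N4, N4-O7 and C3-C2 all stay joined, and each of these three bonds becomes a bond of the new ring. What is new in the product `CC(=O)[c:9]1[cH:3][c:2](C(C)(C)C)[o:7][n:4]1` is a five-membered isoxazole ring, closed by the two new bonds, with the acetyl group on C9, the tert-butyl group on C2 and the hydrogen on C3.

The geometries come from B3LYP-D3(BJ)/def2-SVP; the barriers, electronic energies in the gas phase, count from the separated molecules. The barrier of this step: 9.3 kcal/mol at B3LYP/def2-SVP; 3.3 kcal/mol at B3LYP-D3(BJ)/def2-SVP; the move, -6.0 kcal/mol. Its class, 107 steps computed alike, has a median of -6.7 kcal/mol for that change, with eight of ten from -8.5 kcal/mol to -5.2 kcal/mol: this step lies inside that span. Add the class's median to a barrier at B3LYP/def2-SVP: in eight of ten or more of these steps the sum lay within 1.8 kcal/mol of the barrier at B3LYP-D3(BJ)/def2-SVP; on a next step of the class allow for as much. Tried on this step: 2.6 kcal/mol expected, 3.3 kcal/mol found at B3LYP-D3(BJ)/def2-SVP: off by 0.7 kcal/mol, inside the allowance.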